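Let us start with what the forecaster had on the desk: the structures, the bonds that change, the level and the medium, and no number from the calculation. Here is the reaction it saw: `CC(C)=[C:3]=[NH:9].C[CH2:8][CH3:5]>>C[CH:8]=[CH2:5].CC(C)=[CH:3][NH2:9]`. Partner A is `C[CH2:8][CH3:5]`, which bears H5, C5, H8 and C8, and partner B is `CC(C)=[C:3]=[NH:9]`, which bears C3 and N9.

Read the labels with me. H8 leaves C8 and lands on C3, while H5 leaves C5 and lands on N9. C8-C5 rises to a double bond and N9-C3 drops to a single bond. The atoms C5, H5, N9, C3, H8 and C8 make up the ring of six atoms at the transition state.

What would you guess from that alone? The forecaster reasoned that partner A would be a weak hydrogen donor, because both bonds to be broken were ordinary alkyl carbon-hydrogen bonds. It reasoned that the lone pair on N9 would help pull H5 across. The forecaster expected a barrier above those of typical pericyclic steps, since two strong sigma bonds would have to break at once. The forecaster judged that the step would be roughly balanced in energy, and it concluded that the transition state would be central. Both transferring hydrogens should then sit about midway. The forecaster expected C8-H8 to be stretched at that point and H5-N9 to be still long.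

Now the calculation. Barriers are counted from the complex of the two partners; unless something else is named they are given in electronic energy, in the gas phase, at ωB97M-V/def2-TZVP//B3LYP-D3(BJ)/def2-SVP. Where do the two ends of the path lie? The calculation has a reaction energy in electronic energy between the minima at the two ends of the path at ωB97M-V/def2-TZVP//B3LYP-D3(BJ)/def2-SVP in the gas phase that comes to -2.7 kcal/mol. How high is the climb? One figure is a barrier in electronic energy above the separated molecules at B3LYP-D3(BJ)/def2-SVP in the gas phase that comes to 41.6 kcal/mol. The main figure is a barrier in electronic energy above the complex of the two partners at ωB97M-V/def2-TZVP//B3LYP-D3(BJ)/def2-SVP in the gas phase that comes to 53.8 kcal/mol. The blind forecast of 52.0 kcal/mol for the barrier in electronic energy above the complex of the two partners at ωB97M-V/def2-TZVP//B3LYP-D3(BJ)/def2-SVP in the gas phase came out 1.8 kcal/mol too low, which counts as a hit.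

What does the climb cost each molecule? You pay 47.9 kcal/mol of electronic energy to distort partner A into its transition-state shape at B3LYP-D3(BJ)/def2-SVP in the gas phase. You also pay 23.3 kcal/mol of electronic energy to distort partner B into its transition-state shape at B3LYP-D3(BJ)/def2-SVP in the gas phase. Against that stands an electronic interaction energy of -29.7 kcal/mol between the two distorted partners at the transition state at B3LYP-D3(BJ)/def2-SVP in the gas phase. And the frontier orbitals? The gap from the HOMO of partner A to the LUMO of partner B at B3LYP-D3(BJ)/def2-SVP, 8.9 eV, is larger than the gap from the HOMO of partner B to the LUMO of partner A at B3LYP-D3(BJ)/def2-SVP, 7.4 eV.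

Now go to the saddle point itself, which carries a single imaginary frequency of 1413i cm-1. Along the path the bonds change in one stage. Look at the nitrogen end of the ring, where the path finishes with H5-N9 measuring 1.02 Å at the product end of the path and the saddle point has H5-N9 measuring 1.41 Å at the transition state. The forecast of 1.35 Å for H5-N9 came out 0.06 Å too short, which counts as a hit. At C8, the path opens with C8-H8 measuring 1.10 Å at the reactant end of the path and the saddle point has C8-H8 measuring 1.43 Å at the transition state. The forecast of 1.38 Å for C8-H8 came out 0.05 Å too short, which counts as a hit. The two remaining bonds show H8-C3 measuring 1.28 Å and C5-H5 measuring 1.29 Å.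

How far has each bond come? The charges are IAO charges and the bond orders are of Wiberg's kind, in the IAO basis, at B3LYP-D3(BJ)/def2-SVP. Around H8, the saddle point has a C8-H8 bond order of 0.41 at the transition state and an H8-C3 bond order of 0.53. Around H5, you find a C5-H5 bond order of 0.55 and an H5-N9 bond order of 0.38. The two heavy-atom bonds show a C8-C5 bond order of 1.29 and an N9-C3 bond order of 1.45. The four forming and breaking bonds have made 49% of their change in bond order on average. The blind forecast that the transition state would be central holds: the transition state is central.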